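`C/[N:9]=[CH:8]/[CH:2]=[C:7](/c1cccc([N+](=O)[O-])c1)[CH3:5]>>C[NH:9]/[CH:8]=[CH:2]\[C:7](c1cccc([N+](=O)[O-])c1)=[CH2:5]`

`CC(=O)c1ccc(/[C:7](=[CH:2]/[CH:8]=[N:9]/C)[CH3:5])cc1>>CC(=O)c1ccc([C:7](/[CH:2]=[CH:8]\[NH:9]C)=[CH2:5])cc1`

Taken from left to right as drawn, each of the two reactions is a [1,5] sigmatropic shift of hydrogen from a methyl group, cis to the imine carbon and facing the lone pair of nitrogen, to the nitrogen of a 1-azadiene, giving a dienamine.

Common to the 3-nitrophenyl member and the 4-acetylphenyl member: one reacting chain of named atoms, H5, C5, C7, C2, C8 and N9, with the labels identical in both drawings. Left-hand side of each: an azadiene. N9 is the imine nitrogen, C2 and C7 form the carbon-carbon double bond next to the imine carbon C8, and C5 is a methyl carbon on C7, with H5 as one of its hydrogens. Right-hand side of each: a dienamine. N9 is now an amine nitrogen bearing the former H5, and C5 is a methylene end.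

Bond changes, one list for both members. The right-hand side has the H5-N9 bond, which is new, and the H5-C5 bond is gone. C5-C7 rises to a double bond, and so does C2-C8. C7-C2 drops to a single bond, and so does C8-N9.

The one changed group is the aryl ring on C7: 3-nitrophenyl in one member, 4-acetylphenyl in the other. C7 is one of the atoms whose bonds change, and the ring is attached directly to it on both sides of each reaction. Within the ring, the nitro group of the 3-nitrophenyl member stands meta to the ring carbon bonded to C7, and the acetyl group of the 4-acetylphenyl member stands para to that carbon. Each of these two substituents is separated from C7 by ring carbons, on the left-hand and right-hand sides alike.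

A difference of 1.0 kcal/mol or less is too close to call; above that, the lower reaction energy is the more negative or less positive one; the reaction energies compared are electronic ones, for the gas phase; right-hand side less left-hand side, taken between the reactant and the product, each at its lowest located minimum: that is either member's reaction energy; the four numbers rest on the structures optimised at B3LYP-D3(BJ)/def2-SVP.

At B3LYP/def2-SVP, 2.5 kcal/mol is computed as the reaction energy of the 3-nitrophenyl member, 3.9 kcal/mol as that of the 4-acetylphenyl member: the 3-nitrophenyl member is lower in reaction energy by 1.4 kcal/mol.

At B3LYP-D3(BJ)/def2-SVP the 3-nitrophenyl member shows a reaction energy of 2.0 kcal/mol, the 4-acetylphenyl member one of 2.2 kcal/mol; the two differ by 0.2 kcal/mol: too close to call.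

The difference, the 4-acetylphenyl member's reaction energy less the 3-nitrophenyl member's, is what a formal exchange would cost or give: the 4-acetylphenyl member's reaction forwards together with the 3-nitrophenyl member's backwards.

As the level changes, the 3-nitrophenyl member's reaction energy shifts by -0.5 kcal/mol, the 4-acetylphenyl member's by -1.7 kcal/mol; that takes the difference from +1.4 kcal/mol to +0.2 kcal/mol: a change of 1.2 kcal/mol.

In this class, where 163 pairs of 135 reactions are counted, one reaction energy shifts by 0.5 kcal/mol and a pair's difference by 0.3 kcal/mol (median sizes); in eight pairs out of ten the difference changes by 1.1 kcal/mol at most; for the 123 pairs that can be ranked at B3LYP/def2-SVP, the ranking at B3LYP-D3(BJ)/def2-SVP is the same in 104, reversed in none and too close to call in 19; the pairs counted for the class include this pair.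

In the case of one more pair from this class, the difference at B3LYP/def2-SVP is kept as the estimate at B3LYP-D3(BJ)/def2-SVP, with 1.1 kcal/mol either way covering eight cases out of ten; the lower member stays the lower in 104 of 123 pairs that can be ranked; single reaction energies are shifted more, but less than twice as much: 0.5 kcal/mol against 0.3 kcal/mol in the median; what is measured is the change of level, not the error of either level.

In this pair the difference changes by 1.2 kcal/mol, outside the rule's 1.1 kcal/mol; the 3-nitrophenyl member lies lower at B3LYP/def2-SVP, while at B3LYP-D3(BJ)/def2-SVP no lower member can be named.

How often such an estimate holds was counted on some computed cases of the class; for further cases it may hold less often.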